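Which groups sit on the reacting atoms? The reaction as drawn for the first member is `C/[CH:6]=[N+:8](/C)[O-:1].CO/[CH:5]=[CH:4]/C#N>>CO[C@@H:5]1[C@@H:6](C)[N:8](C)[O:1][C@H:4]1C#N`. In the alkene `CO/[CH:5]=[CH:4]/C#N`, C5 carries a methoxy group and C4 carries a cyano group. In the other partner `C/[CH:6]=[N+:8](/C)[O-:1]`, C6 carries a methyl group, N8 carries a methyl group and bears a formal positive charge, and O1 bears a formal negative charge. The second member has `CC(=O)/[CH:6]=[N+:8](/C)[O-:1]` in that place, with an acetyl group on C6.

Where does the change stand relative to the bonds that are made? Two bonds form, C6-C5 and O1-C4. C6-N8 drops to a single bond, and C5-C4 drops to a single bond. The product ring has five atoms. The varied group therefore stands on an atom that gains a bond.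

What would one expect from these structures? The acetyl group should pull density out of the C6-N8 double bond. The forecaster reasoned that C6 would then accept density from the methoxy-bearing C5 with greater effect, mistaking C5 for the alkene's nucleophilic end, which is C4. The methyl group was thought to add nothing of this kind. The forecaster judged that partial loss of conjugation and the extra size of the acetyl group would trim this advantage. The forecaster concluded that the acetyl member would have the lower barrier. It also guessed a figure for the gap between the two barriers.

Unless something else is named, an energy here is an electronic energy at ωB97M-V/def2-TZVP on geometries from B3LYP-D3(BJ)/def2-SVP in the gas phase and a barrier is counted from the separated molecules. On the order of the two barriers, the blind forecast that the acetyl member would have the lower barrier holds: the barrier in electronic energy above the separated molecules at ωB97M-V/def2-TZVP//B3LYP-D3(BJ)/def2-SVP in the gas phase for the methyl member, 19.2 kcal/mol, is higher than that for the acetyl member, 17.0 kcal/mol. Going from the methyl member to the acetyl member, the barrier in electronic energy above the separated molecules at ωB97M-V/def2-TZVP//B3LYP-D3(BJ)/def2-SVP in the gas phase of the acetyl member lies 2.2 kcal/mol below that of the methyl member. The blind forecast of 2.5 kcal/mol for the gap by which the acetyl member would lie below the other, both barriers taken in electronic energy above the separated molecules at ωB97M-V/def2-TZVP//B3LYP-D3(BJ)/def2-SVP in the gas phase, came out 0.3 kcal/mol too large, which counts as a hit.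

What do the two transition states look like? By bond order is meant the Wiberg bond order in the IAO basis, by charge the IAO charge, at B3LYP-D3(BJ)/def2-SVP. The varied group stands on C6. The next bond to ask about is C6-C5. The two members are about the same in the share of its change in bond order that C6-C5 has made, the charge on O1, the charge on C5 and the charge on C4, all at the transition state.

And the other new bond, O1-C4? O1-C4 stands at 32% of its change in bond order at the transition state of the methyl member, and O1-C4 stands at 37% of its change in bond order at the transition state of the acetyl member. For the first member, at the transition state of the methyl member, C6-C5 is further along than O1-C4.

What charge sits on C6 itself? The charge on C6 at the transition state of the methyl member, -0.04 e, is more positive than that at the transition state of the acetyl member, -0.10 e.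

Where on the path does the saddle point stand? The transition state is central in both members.

Where does the step end? The reaction energy in electronic energy between the separate, relaxed molecules of the two sides at ωB97M-V/def2-TZVP//B3LYP-D3(BJ)/def2-SVP in the gas phase for the methyl member, -23.8 kcal/mol, and that for the acetyl member, -22.9 kcal/mol, are about the same.

How far does the difference in barrier hang on the level? The barrier in electronic energy above the separated molecules at B3LYP-D3(BJ)/def2-SVP in the gas phase for the methyl member, 12.8 kcal/mol, and that for the acetyl member, 12.7 kcal/mol, are about the same.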